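`N#Cc1cccc([C:5]2=[CH:9][CH2:6][CH:3]=[CH:8][CH2:11]2)c1>>N#Cc1cccc(-[c:5]2[cH:9][cH:6][cH:3][cH:8][cH:11]2)c1.[H][H]`

`F[C:5]1=[CH:9][CH2:6][CH:3]=[CH:8][CH2:11]1>>F[c:5]1[cH:9][cH:6][cH:3][cH:8][cH:11]1.[H][H]`

One class holds both reactions shown: taken from left to right as drawn, either one is a loss of dihydrogen from a cyclohexa-1,4-diene to an arene.

One group is changed between the two reactions: the 3-cyanophenyl member carries a 3-cyanophenyl ring on C5, and the fluoro member carries a fluorine atom there. On the left-hand side of each reaction stands one molecule, built on a six-membered carbon ring. Its ring double bonds are C9-C5 and C8-C3, and C6 and C11 are its methylene carbons. On the right-hand side stand two molecules: the arene, with the group on C5, and dihydrogen. The new bond on the right is H6-H11, between one hydrogen from each methylene carbon. Gone from the left-hand side are H6-C6 and C11-H11. C6-C9, C6-C3, C5-C11 and C11-C8 gain double-bond character, and C9-C5 and C8-C3, drawn double on the left, are drawn as arene bonds on the right. On both sides the group sits on C5, an atom that bears neither H6 nor H11. C5 is bonded directly to C11, and C9 stands between C5 and C6. In the 3-cyanophenyl member, the cyano group stands on the outer ring, meta to the link to C5.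

Right-hand side less left-hand side, taken between the separate, relaxed molecules of the two sides: that is either member's reaction energy; neither the kind of energy nor the medium changes: each number is an electronic reaction energy in the gas phase; the structures of reactants and products were optimised once, at B3LYP-D3(BJ)/def2-SVP, and both levels use them; lower means more negative or less positive, and a lower member is named only where the two differ by more than 1.0 kcal/mol.

At M06-2X/def2-TZVP the reaction energy of the 3-cyanophenyl member is -0.5 kcal/mol and that of the fluoro member 1.1 kcal/mol; the 3-cyanophenyl member's reaction energy is the lower of the two, by 1.6 kcal/mol.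

At ωB97M-V/def2-TZVP, 0.7 kcal/mol is computed as the reaction energy of the 3-cyanophenyl member, 2.4 kcal/mol as that of the fluoro member: a difference of 1.7 kcal/mol, and the 3-cyanophenyl member lies lower.

Subtracting the 3-cyanophenyl member's reaction energy from the fluoro member's gives the energy of a formal exchange: the fluoro member's reaction forwards, the 3-cyanophenyl member's backwards.

The step from M06-2X/def2-TZVP to ωB97M-V/def2-TZVP changes the reaction energy of the 3-cyanophenyl member by +1.2 kcal/mol and that of the fluoro member by +1.3 kcal/mol; the difference was +1.6 kcal/mol and becomes +1.7 kcal/mol: a change of 0.1 kcal/mol.

Within the class (107 counted pairs from 71 reactions), a reaction energy shifts by 1.5 kcal/mol in the median, a difference by 0.1 kcal/mol (sizes only); eight in ten differences change by 0.2 kcal/mol at most; of 45 pairs with a lower member at M06-2X/def2-TZVP, that member is still the lower at ωB97M-V/def2-TZVP in 43, the other one in none, and the call is too close in 2; the pairs counted for the class include this pair.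

For one more pair from the class, the difference at M06-2X/def2-TZVP is kept as the estimate at ωB97M-V/def2-TZVP, with 0.2 kcal/mol either way covering eight cases out of ten; of the 45 ranked pairs the ranking survives in 43; one reaction energy alone shifts by 1.5 kcal/mol in the median, at least double the 0.1 kcal/mol of a difference; the counts compare one setting with the other and give no verdict on either level.

In this pair the difference changes by 0.1 kcal/mol, within the rule's 0.2 kcal/mol; the 3-cyanophenyl member stays the lower member, at M06-2X/def2-TZVP and at ωB97M-V/def2-TZVP.

How often such an estimate holds was counted on some computed cases of the class; for further cases it may hold less often.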